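Start with the drawing, and read off it what sits at the reacting atoms: `C/[N:4]=[CH:9]/[CH-:5][N+:1]#[C:7]c1ccc([N+](=O)[O-])cc1>>C[n:4]1[cH:9][cH:5][n:1][c:7]1-c1ccc([N+](=O)[O-])cc1`. The step drawn here, read from left to right, is a ring closure of a C-imidoyl nitrile ylide to an imidazole.

What sits on C7? You find a phenyl ring, and that ring carries a nitro group para to C7. C7 has no hydrogen, and its other partner in the reactant is N1, through a triple bond. N1 bears the formal positive charge and links C7 to C5. And C5? It carries one hydrogen and the formal negative charge, and it is bonded to C9. C9 has one hydrogen of its own and a double bond to N4. N4 holds a methyl group. Now you have an open chain of five atoms in the reactant, with C7 at one end and N4 at the other.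

Which bond is new? C7-N4 forms, and it joins the two ends of that chain into a five-membered ring. What else changes in the drawing? C5-C9 rises to a double bond and C9-N4 drops to a single bond. C7-N1, triple on the left, stands as a double bond on the right. In the product, C5 and N1 carry no formal charge. N4 has three carbon partners: the methyl carbon, C9 and C7.

Every barrier here is an electronic energy at B3LYP-D3(BJ)/def2-SVP; every barrier is taken from the reactant at its lowest located minimum; every structure stays as optimised in the gas phase; a solvent model changes the energy alone. For this step a barrier of 1.2 kcal/mol in the gas phase stands beside one of 2.2 kcal/mol in a conductor-like polarizable continuum model of acetonitrile, and the shift is +1.0 kcal/mol. Among the steps counted for the class, 64 in all, this change of medium moves the barrier by +0.9 kcal/mol in the median; +0.4 kcal/mol to +1.3 kcal/mol covers eight of ten steps; this step is one of the counted; it lies within that span. As for a further step of this class, add 0.9 kcal/mol to the value in the gas phase, and the result estimates that step's barrier in the conductor-like model of acetonitrile; the margin that goes with the estimate is 0.5 kcal/mol, the farthest that the span runs from its median; the margin speaks of the shift alone and leaves open whether the continuum model is right; at 0.5 kcal/mol the margin is over half of the median's 0.9 kcal/mol: the rule says which way the barrier shifts rather than how far. Carried out on this step, the rule gives 1.2 kcal/mol plus 0.9 kcal/mol, that is 2.1 kcal/mol, and the calculation in the conductor-like model of acetonitrile has 2.2 kcal/mol; the two lie 0.1 kcal/mol apart, inside the margin; the barrier in the gas phase, left as it is, lies 1.0 kcal/mol from the value computed in the conductor-like model of acetonitrile.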